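On seeing `c1c2c([nH]cc2/[CH:8]=[CH:1]/C(=O)c2sccc2)ccc1.[CH:2]1=[CH:6][CH:9]=[CH:5]C1.c1cc(ccc1)Nc1c(c(=O)c1Nc1ccccc1)=O>>[CH:6]1[C@H:2]2C[C@H:5]([C@@H:1](C(c3sccc3)=O)[C@@H:8]2c2c[nH]c3c2cccc3)[CH:9]=1.c1(Nc2c(Nc3ccccc3)c(c2=O)=O)ccccc1`, the forecaster pictured one uneven step, with the enone double bond as the two-carbon partner and the cyclopentadiene as the four-carbon partner. The forecaster was given the drawings, the changing bonds, the method and the questions, and no number. What does that picture rest on? The forecaster reasoned that the two nitrogen-hydrogen groups of the diphenylsquaramide should bind the ketone oxygen and pull electron density out of the enone. The forecaster argued that this should make C8 the main electrophilic site, because attack there would push charge onto the bound oxygen. It thought that the indolyl group on C8 could stabilise positive charge at that carbon. One would therefore expect C8-C2 to have come clearly further than C1-C5 at the saddle. The forecaster judged that the aryl group on C8 and the mild activation should keep that unevenness moderate.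

And how high should the barrier be? The forecaster argued that the indole should donate strongly into the enone and make it less electrophilic. It reasoned that this conjugation should be partly lost at the transition state. It expected the beta substitution and the conjugation of the thienyl ketone to stabilise the alkene of the substrate as well. It expected the contacts of the nitrogen-hydrogen groups with the carbonyl to offset part of this penalty.

What has to be known to test all this? Two distances and one height. As drawn, the step is a Diels-Alder reaction of an unsaturated carbonyl compound with a squaramide beside it. OrbMol v2 (a neural network potential) yielded the energies and geometries. The potential was built to copy ωB97M-V with def2-TZVPD. Geometries and energies both carry a correction from a small network taught on similar steps at the potential's target DFT level. For the energies, barriers count from the starting minimum, in gas-phase electronic energy; at the start of the path the molecules form a single complex.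

Take the distances. The saddle point has a C8-C2 separation of 2.02 Å. The forecast of 2.10 Å for C8-C2 is 0.08 Å longer than the calculated value. The other forming bond stands at C1-C5 at 2.41 Å at the transition state. The forecast of 2.55 Å for C1-C5 is 0.14 Å longer than the calculated value. C8-C2 at the saddle point, 2.02 Å, is shorter than C1-C5, 2.41 Å. The product has a C8-C2 separation of 1.57 Å at the path's product end and C1-C5 at 1.56 Å at the product end of the path.

Distances alone leave open how much bonding exists between those atoms, and a second measure is needed. On that measure, Wiberg bond orders come from GFN2-xTB. The transition state carries a C8-C2 bond order of 0.41 in the transition state and a C1-C5 bond order of 0.21.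

What of the bonds already present in the reactants? As drawn, C1-C8, C2-C6 and C9-C5 are double bonds in the reactants and C6-C9 is a single bond; in the product C6-C9 is the double bond and the other three are single. At the saddle point the substrate shows a C1-C8 bond order of 1.35 at the saddle. The cyclopentadiene shows a C2-C6 bond order of 1.40, a C6-C9 bond order of 1.40 and a C9-C5 bond order of 1.51.

That leaves the energies. For the balance of the step, the computation shows an energy of reaction of -16.0 kcal/mol from start to end of the path, the products staying together as one complex. The height itself, the last thing to be asked about, is a 24.1 kcal/mol barrier. The blind forecast of 18.0 kcal/mol for the barrier lies 6.1 kcal/mol under the calculated value. The start is one located arrangement of the partners, in one conformer, which need not be the lowest. The drawing leaves out a hydrogen bond from a hydrogen on nitrogen of the diphenylsquaramide to a carbonyl oxygen (two bonds from C1), present at all three points. The drawing leaves out a hydrogen bond from another hydrogen on nitrogen of the diphenylsquaramide to a carbonyl oxygen (two bonds from C1), present at all three points. The carbonyl group on the alkene lies under the diene (endo), and the other approach is not told here.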